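What can be read off the drawing, with nothing calculated yet? In `C/[N:2]=[N+:4](\C)[N-:9]C(C)=O` three nitrogens stand in a chain. N2 at one end carries a methyl group, N4 in the middle carries a second methyl group and the formal positive charge, and N9 at the other end carries the acetyl group and the formal negative charge. The other molecule, `[CH:7]1=[CH:1]C1`, is a three-membered ring of carbon atoms. Its two reacting atoms, C1 and C7, each hold one hydrogen and share the double bond, and the third ring atom is a methylene group. As drawn, C1 and C7 are alike, while the two ends of the nitrogen chain plainly differ.

Which bonds have to change? The labelled reaction is `CC(=O)[N-:9]/[N+:4](C)=[N:2]/C.C1[CH:1]=[CH:7]1>>CC(=O)[N:9]1[N:4](C)[N:2](C)[C@H:1]2C[C@@H:7]12`. Two bonds form, N2-C1 and N9-C7, and a five-membered ring of three nitrogens and two carbons closes onto the three-membered ring. N2-N4 drops to a single bond, and C1-C7 drops to a single bond.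

Is there a fork at all, if the bonds are the same? There is, by name: the exo path leads to `CC(=O)N1[C@@H]2C[C@@H]2N(C)N1C` and the endo path leads to `CC(=O)N1[C@H]2C[C@H]2N(C)N1C`. These products are mirror images, and the hand drawn is arbitrary, since the two paths each give the racemate. Both start from the same two molecules and make the same two bonds.

From the structures alone, what should separate them? The forecaster reasoned that the methylene hydrogens of the ring would pass close to the methyl group on N4 in the endo arrangement. It reasoned that the nitrogen chain would offer no extended pi system to repay that contact, and that the acetyl carbonyl would be turned outward. The forecaster thought that the two faces of the three-membered ring would carry no electronic bias. The forecaster expected that the exo path would have the lower barrier. It expected that the gap would come from hydrogens meeting a methyl group and from nothing larger.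

Here the level is ωB97M-V/def2-TZVP//B3LYP-D3(BJ)/def2-SVP in the gas phase and the energies are given in electronic energy, unless something else is named; a barrier is counted from the separated molecules. Concerning the two barriers, the blind forecast that the exo path would have the lower barrier holds: the barrier in electronic energy above the separated molecules at ωB97M-V/def2-TZVP//B3LYP-D3(BJ)/def2-SVP in the gas phase on the endo path, 6.4 kcal/mol, is higher than that on the exo path, 3.4 kcal/mol. The blind forecast of 2.0 kcal/mol for the gap by which the exo path would lie below the other, both barriers taken in electronic energy above the separated molecules at ωB97M-V/def2-TZVP//B3LYP-D3(BJ)/def2-SVP in the gas phase, came out 1.0 kcal/mol too small, which counts as a hit.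

For the pair, the barrier in electronic energy above the separated molecules at ωB97M-V/def2-TZVP//B3LYP-D3(BJ)/def2-SVP in the gas phase of the exo path lies 3.0 kcal/mol below that of the endo path, and the exo path is favoured over the endo path, of the paths computed. Does that order hang on the method? The barrier in electronic energy above the separated molecules at B3LYP-D3(BJ)/def2-SVP in the gas phase on the exo path, -1.9 kcal/mol, is lower than that on the endo path, 0.2 kcal/mol. And the two products, what separates them in energy? The reaction energy in electronic energy between the separate, relaxed molecules of the two sides at ωB97M-V/def2-TZVP//B3LYP-D3(BJ)/def2-SVP in the gas phase on the endo path, -70.9 kcal/mol, and that on the exo path, -70.9 kcal/mol, are about the same.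

What, then, do the two transition states look like? For the quantities that come next, bond orders are Wiberg bond orders in the IAO basis and charges are IAO charges, at B3LYP-D3(BJ)/def2-SVP. What do the two structures share? The transition state is early in both paths, and the two paths are about the same in the N2-C1 distance, the charge on N2 and the charge on C1, all at the transition state. The optimised exo structure has lengths of 2.20 Å for N2-C1 and 2.37 Å for N9-C7 at the exo transition state. The optimised endo structure has lengths of 2.19 Å for N2-C1 and 2.20 Å for N9-C7 at the endo transition state, and N2-C1 and N9-C7 are about equally far along at the endo transition state. Set side by side, the bond to the acetyl end gives this contrast: N9-C7 at the endo transition state, 2.20 Å, is shorter than that bond at the exo transition state, 2.37 Å.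

How is charge shared out at that same bond in the two structures? The charge on N9 at the endo transition state, -0.25 e, is more positive than that at the exo transition state, -0.32 e, and the charge on C7 at the exo transition state, -0.15 e, is more negative than that at the endo transition state, -0.11 e.

Does the charge on N9 at the transition state go along with the barrier here?

In this pair the lower barrier in electronic energy above the separated molecules at ωB97M-V/def2-TZVP//B3LYP-D3(BJ)/def2-SVP in the gas phase goes with the more negative charge on N9 at the transition state.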